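`C=[C:4]=[CH:9][C:7](C)(N)[O:3]C`

Let us draw the ring on the board before anything else. The reacting atoms are O3, C7, C9 and C4, and at the transition state they form a ring of four atoms. Here is the reactant with its labels, `C=[C:4]=[CH:9][C:7](C)(N)[O:3]C`, and here is the product, `C=[C:4]([O:3]C)/[CH:9]=[C:7](/C)N`.

We read the reactant as drawn. C7 carries a methyl group, an amino group and the methoxy oxygen O3, and it is joined to C9. C9 is one end of an allene whose middle carbon is C4, and beyond C4 sits a terminal methylene group. In the product the methoxy group sits on C4, and C7 keeps its methyl and amino groups. So the methoxy group walks across the three-carbon chain. C4-O3 forms. C7-O3 breaks. C4-C9 drops to a single bond, and C7-C9 rises to a double bond. The terminal methylene keeps its double bond to C4 on both sides of the arrow.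

Now our questions. How high is the barrier for passing oxygen through so small a ring? Where on the path does the transition state lie? Do the bonds change in one go or in separate stages? And where does O3 stand between its two carbons as we move along?

Two conventions go up in the corner of the board. For the bonds, bond orders are Wiberg bond orders in the IAO basis and charges are IAO charges. For the energies, what follows is electronic energy at B3LYP-D3(BJ)/def2-SVP in the gas phase wherever nothing else is named, with each barrier counted from the minimum at the reactant end of the path.

We start at the reactant end and keep our eyes on O3 and its two carbon partners, C7 on one side and C4 on the other. 26% into the stretch of the path in which the bonds change, the electronic energy at B3LYP-D3(BJ)/def2-SVP in the gas phase stands at 31.2 kcal/mol above the minimum at the reactant end of the path; C4-O3 is 2.12 Å long (bond order 0.12), C7-O3 is 1.76 Å long (0.63).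

Next we ask for the top of the path. In the calculation, the transition state comes at 52% of the stretch of the path in which the bonds change, and judged by how far the bond changes have come, the transition state is central. The climb comes out as a 43.8 kcal/mol barrier in electronic energy above the minimum at the reactant end of the path at B3LYP-D3(BJ)/def2-SVP in the gas phase. A second functional on the same geometry gives a 49.0 kcal/mol barrier in electronic energy above the minimum at the reactant end of the path at ωB97M-V/def2-TZVP//B3LYP-D3(BJ)/def2-SVP in the gas phase.

Then the question of stages. For this path, along the path the bonds change in one stage. For each of the two bonds to oxygen we can mark the midpoint of its change: C7-O3 is half changed at 44% of the stretch of the path in which the bonds change, and C4-O3 is half changed at 56% of that stretch.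

What remains is the far side of the top. We look again at the same two distances from O3, and at the energy that goes with them. 73% into the stretch of the path in which the bonds change, the electronic energy at B3LYP-D3(BJ)/def2-SVP in the gas phase stands at 33.9 kcal/mol above the minimum at the reactant end of the path; C4-O3 is 1.58 Å long (bond order 0.80), C7-O3 is 2.12 Å long (0.15).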